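`C#C/[C:6](C)=[CH:7]\[NH:8]C(=C)N`

As drawn, C6 carries an ethynyl group and a methyl group, C7 beside it carries one hydrogen, and N8, bonded to C7, carries one hydrogen and a carbon bearing an amino group and a methylene end: `C#C/[C:6](C)=[CH:7]\[NH:8]C(=C)N>>C#C[C@:6]1(C)[CH-:7][N@@H+:8]1C(=C)N`. What changes in this step is this: a carbon-nitrogen bond forms and a carbon-carbon double bond becomes a single bond; the class of this step holds steps that start from one molecule, taken from a public data set and computed anew, that share one pattern of such changes with it. For the class it counts which bonds change and which of them share an atom, nothing else in the molecule; no member has more than 10 non-hydrogen atoms.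

The reactant `C#C/[C:6](C)=[CH:7]\[NH:8]C(=C)N` contains nine non-hydrogen atoms and is drawn with formal charges on none of them. Two carbon-carbon double bonds appear in it: C6-C7 and the bond to the methylene end. The step concerns C6-C7, and C6 bears no hydrogen. C7 stands between C6 and N8, and the nitrogen reaches across it to C6. The new bond N8-C6 forms between that nitrogen and the carbon bearing the ethynyl and methyl groups, and C6-C7 drops to a single bond. The product `C#C[C@:6]1(C)[CH-:7][N@@H+:8]1C(=C)N` has a new three-membered ring made up of C6, C7 and N8. C6 now bears four non-hydrogen neighbours: the ethynyl carbon, the methyl carbon, C7 and N8. C7 bears one hydrogen and a formal negative charge. N8 bears one hydrogen and a formal positive charge, and its fourth bond goes to the carbon with the amino group. The drawing of the product also specifies the configuration at C6 and at N8.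

One level throughout, B3LYP-D3(BJ)/def2-SVP, geometries and harmonic frequencies included; 298.15 K, an ideal gas at 1 atm; in this class one molecule passes through the saddle point; each barrier is taken from the minimum at the reactant end of the path. From electronic to Gibbs free energy a barrier adds three changes: zero-point energy, thermal enthalpy, and entropy times minus the temperature. -2.0 kcal/mol: that is the correction of this step, whose barrier is 83.8 kcal/mol in electronic energy and 81.8 kcal/mol in free energy. In the 77 steps counted for this class the median correction is -1.3 kcal/mol, four in five from -2.6 kcal/mol to 0.0 kcal/mol; this step's correction lies inside that range. To estimate a further step of this class, take 1.3 kcal/mol off its electronic barrier and expect to be within 1.3 kcal/mol, as for at least four in five counted steps. Tried on this step: 83.8 kcal/mol with 1.3 kcal/mol taken off comes to 82.5 kcal/mol; the calculation gives 81.8 kcal/mol: 0.7 kcal/mol off, inside the margin.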